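The forecaster could see the structures of the two molecules, the bonds that change, the level and the medium; it could see no number from the calculation. The reaction in front of it is `N#CC[N:2]=[N+:3]=[N-:4].CCOC(=O)[CH:6]=[C:9](C)C>>CCOC(=O)[C@H:6]1[N:4]=[N:3][N:2](CC#N)[C:9]1(C)C`. As drawn, from left to right, this step is a 1,3-dipolar cycloaddition of an azide to an alkene. Partner A is `N#CC[N:2]=[N+:3]=[N-:4]`, which bears N2, N3 and N4, and partner B is `CCOC(=O)[CH:6]=[C:9](C)C`, which bears C6 and C9.

The drawing can be read directly. N2 carries the cyanomethyl group, N3 stands in the middle of the azide and N4 is its free end. C6 carries one hydrogen and the ethyl ester group, and C9 carries two methyl groups. The product is a five-membered ring of C6, N4, N3, N2 and C9. N2-C9 and N4-C6 are the two new bonds. C9-C6 drops to a single bond, N2-N3 drops to a single bond, and N3-N4 is drawn double on both sides.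

The forecaster reasoned that the ester group on C6 would leave the alkene short of electrons, and that the main interaction would run from the filled orbital of partner A to the empty orbital of partner B. It reasoned that the cyanomethyl group on N2 would weaken that interaction and push the barrier up. It thought that the two methyl groups would make C9 less able to accept the incoming nitrogen. The forecaster argued that the s-cis ester would stay conjugated with the double bond and help the alkene accept electrons. The forecaster guessed a barrier from these points.

The same structures should also set the two lengths. The forecaster mistook N4 for the more nucleophilic end of the azide, which is really the substituted N2, and mistook C6 for the carbon best able to accept charge, though the ester makes the far carbon, C9, the electrophilic one. On that mistaken view, the pairing should bring N4-C6 well forward, while N2-C9 should trail it clearly. The forecaster judged that the geometry averaged over both bonds would stand midway between the separated molecules and the closed ring, so the transition state should be central.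

Now the calculation. It locates a transition state with a single imaginary frequency of 361i cm-1, and the path runs in one stage. What follows is electronic energy at ωB97M-V/def2-TZVP on geometries from B3LYP-D3(BJ)/def2-SVP in the gas phase, with each barrier counted from the separated molecules, wherever nothing else is named.

What does it cost to bring the two partners into that shape? The 21.1 kcal/mol of electronic energy to distort partner A, the 9.2 kcal/mol of electronic energy to distort partner B and the electronic interaction energy of -18.3 kcal/mol between them add up to the barrier of 12.0 kcal/mol in electronic energy above the separated molecules at B3LYP-D3(BJ)/def2-SVP in the gas phase. The height of the climb comes to a barrier of 18.1 kcal/mol above the separated molecules, in electronic energy at ωB97M-V/def2-TZVP//B3LYP-D3(BJ)/def2-SVP in the gas phase. The blind forecast of 24.0 kcal/mol for the barrier in electronic energy above the separated molecules at ωB97M-V/def2-TZVP//B3LYP-D3(BJ)/def2-SVP in the gas phase lies 5.9 kcal/mol over the calculated value. Across the whole step the calculation has a -29.0 kcal/mol reaction energy between the separate, relaxed molecules of the two sides, in electronic energy at ωB97M-V/def2-TZVP//B3LYP-D3(BJ)/def2-SVP in the gas phase.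

How long are the two new bonds at the top of the climb? The optimised structure has N2-C9 at 2.13 Å at the transition state. The forecast of 2.40 Å for N2-C9 is 0.27 Å longer than the calculated value. Across the ring stands N4-C6 at 2.19 Å. The forecast of 2.05 Å for N4-C6 is 0.14 Å shorter than the calculated value and counts as a hit. The finished ring has N2-C9 at 1.48 Å at the product end of the path and N4-C6 at 1.48 Å.

How far have the bonds come at that point? The bond orders are of Wiberg's kind, in the IAO basis and the charges are IAO charges, at B3LYP-D3(BJ)/def2-SVP. The new bonds show N2-C9 with a bond order of 0.32 at the transition state and N4-C6 with a bond order of 0.34. The bonds of the two starting molecules show N2-N3 with a bond order of 1.39, C9-C6 with a bond order of 1.42 and N3-N4 with a bond order of 2.11. Along the path N4-C6 and N2-C9 change together. The guess that N4-C6 would clearly lead N2-C9 does not hold. Of the stretching of the two forming bonds in the imaginary mode, N2-C9 makes up 42%. The two forming bonds have made 34% of their change in bond order on average at the transition state. The blind forecast that the transition state would be central does not hold: the transition state is early.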